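Which bonds change in `CO[B:7](OC)[CH2:6]/[CH:5]=[CH:8]\C.FC[CH:1]=[O:2]>>CO[B:7](OC)[O:2][C@H:1](CF)[C@H:8](C)[CH:5]=[CH2:6]`, and how high is the barrier of this step?

Two bonds have to be made, C8-C1 and B7-O2, and one has to be broken, C6-B7. As drawn, from left to right, this step is an allylboration of an aldehyde.

Start with the boron compound. B7 has three bonds: two to the oxygens of its methoxy groups and one to the methylene carbon C6. C6 is bonded to C5, and C5 is double-bonded to C8, which carries one hydrogen and a methyl group. As drawn, that methyl group and C6 stand on the same side of the double bond. In the aldehyde, C1 is the carbonyl carbon: it is double-bonded to O2 and carries one hydrogen and a fluoromethyl group. Neither molecule has a formal charge as drawn.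

The carbon that bonds to C1 is C8, two bonds away from C6, and not C6 itself. O2 is the atom that bonds to B7. Three bond orders change as well: C8-C5 drops to a single bond, C5-C6 rises to a double bond, and O2-C1 drops to a single bond. The atoms C1, O2, B7, C6, C5 and C8 all take part in this one step, and at its saddle point they form a ring of six atoms, a chair.

In the product `[CH2:6]=[CH:5][C@@H:8](C)[C@@H:1](CF)[O:2][B:7](OC)OC`, B7 bears three oxygens, O2 among them. C1 now bears O2 through a single bond and is joined to C8, C5 and C6 form a terminal double bond, and both C1 and C8 are drawn with a defined configuration.

Geometries from B3LYP-D3(BJ)/def2-SVP; on them electronic energies in the gas phase, barriers from the complex of the two partners. The barriers here count from the complex to which the two molecules first bind: at B3LYP-D3(BJ)/def2-SVP it lies 10.4 kcal/mol below them, and from them the barrier would read -2.5 kcal/mol, a negative number. One caution: in a basis of this size each partner borrows the other's basis functions once the two are close, which lowers the complex and the transition state by a few kcal/mol against the separated molecules (basis-set superposition). The barrier of this step: 7.9 kcal/mol at B3LYP-D3(BJ)/def2-SVP; 10.9 kcal/mol at B3LYP-D3(BJ)/def2-TZVP; the move, +3.0 kcal/mol. In its class, 112 steps computed alike, the same change comes to +3.2 kcal/mol in the median and to between +2.5 kcal/mol and +3.6 kcal/mol in eight of ten: this step lies inside that span. For a next step of this class computed alike: add the class's median to the barrier at B3LYP-D3(BJ)/def2-SVP and allow for 0.7 kcal/mol: in eight of ten or more of these steps the sum lay that near the barrier at B3LYP-D3(BJ)/def2-TZVP. For this step the sum is 11.1 kcal/mol and the barrier at B3LYP-D3(BJ)/def2-TZVP 10.9 kcal/mol: 0.2 kcal/mol apart, within the allowance; with nothing added the two barriers lie 3.0 kcal/mol apart; this step is itself among the 112 steps counted.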